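Start with the drawn reactant, `C[Si](C)(C)O[C:5](=[CH2:6])[O:4][CH2:9]/[CH:7]=[CH:1]/Cl`. C5 carries two oxygens: one bears the trimethylsilyl group, the other, O4, leads on to the methylene C9. C5 is also double-bonded to the terminal methylene C6. Beyond C9 comes the alkene C7-C1, and C1 carries the chlorine. Reading along the chain, the atoms C6, C5, O4, C9, C7 and C1 stand in a row, and the two ends of that row are C6 and C1.

In the product, `C[Si](C)(C)O[C:5]([CH2:6][C@H:1](Cl)[CH:7]=[CH2:9])=[O:4]`, the ends have been joined. C6-C1 forms, and O4-C9 breaks. C5-O4 rises to a double bond, so the silyl ester carbonyl appears, and C9-C7 rises to a double bond, giving a vinyl group. C6-C5 drops to a single bond and C7-C1 drops to a single bond. The chlorine now sits on a stereocentre next to the new bond. At the transition state the reacting atoms form a ring of six atoms, and its shape in the calculation is a boat.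

How high is the climb to that saddle point? And which number is meant when one asks for the barrier? A convention comes before any value: unless something else is named, an energy here is an electronic energy at ωB97M-V/def2-TZVP on geometries from B3LYP-D3(BJ)/def2-SVP in the gas phase, and a barrier is counted from the reactant at its lowest located minimum.

On that footing the calculation finds a barrier in electronic energy above the reactant at its lowest located minimum at ωB97M-V/def2-TZVP//B3LYP-D3(BJ)/def2-SVP in the gas phase that comes to 28.4 kcal/mol.

Zero-point energy is the vibrational energy that a molecule keeps even in its lowest vibrational state. With it included, the same saddle point has a barrier in electronic energy with zero-point energy above the reactant at its lowest located minimum at ωB97M-V/def2-TZVP//B3LYP-D3(BJ)/def2-SVP in the gas phase that comes to 27.1 kcal/mol.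

The next kind is the enthalpy, and here the computed value is a barrier in enthalpy above the reactant at its lowest located minimum at ωB97M-V/def2-TZVP//B3LYP-D3(BJ)/def2-SVP in the gas phase that comes to 26.7 kcal/mol.

What does the free energy do? Going from electronic energy to free energy (harmonic, 1 atm) at B3LYP-D3(BJ)/def2-SVP in the gas phase moves the barrier, counted from the reactant at its lowest located minimum, by 0.3 kcal/mol, which counts as about the same.

The soft vibrations can be handled in another way, which leaves a barrier in free energy (low modes after Grimme, 1 atm) above the reactant at its lowest located minimum at ωB97M-V/def2-TZVP//B3LYP-D3(BJ)/def2-SVP in the gas phase that comes to 27.8 kcal/mol.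

What remains is the standard state, and with that changed the step shows a barrier in free energy (low modes after Grimme, 1 M) above the reactant at its lowest located minimum at ωB97M-V/def2-TZVP//B3LYP-D3(BJ)/def2-SVP in the gas phase that comes to 27.8 kcal/mol.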